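Start with what the drawings alone allow. One partner, `C[C:1](=[O:6])[CH:9]=[C:8]=[O:5]`, is a chain: the carbonyl carbon C1 carries a methyl group and the oxygen O6, next comes C9 with its single hydrogen, then C8, which is doubly bonded on one side to C9 and on the other to the terminal oxygen O5. The other partner, `CO[C:10]#[C:2]C`, is an alkyne: C10 bears a methoxy group, C2 bears a methyl group, and a triple bond joins the two. The product `CO[c:10]1[o:6][c:1](C)[cH:9][c:8](=[O:5])[c:2]1C` is a six-membered ring holding one oxygen.

Which bonds have to change to get there? O6-C10 forms and C8-C2 forms; these two close the ring. As drawn, the bond between O6 and C1 goes to a single bond, the one between C1 and C9 becomes double, the one between C9 and C8 becomes single, and the alkyne's triple bond ends as a double bond in the ring. O5 stays outside the ring on C8.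

A drawing says nothing about timing or cost. Four things have to be known. Where on the path does the transition state lie? How high is it? Do the two new bonds come in one motion, or one and then the other? Is there a resting place between them?

To speak of how far a bond has come, a yardstick is needed: by bond order is meant the Wiberg bond order in the IAO basis. To speak of heights, a convention is needed as well: unless something else is named, an energy here is an electronic energy at B3LYP-D3(BJ)/def2-SVP in the gas phase, and a barrier is counted from the complex of the two partners.

Now walk from the reactant end. The place to look is the top of the energy profile, and what to read there is the pair of distances across the gap between the two partners. In the calculation, 17% into the stretch of the path in which the bonds change, the electronic energy at B3LYP-D3(BJ)/def2-SVP in the gas phase stands at 10.2 kcal/mol above the complex of the two partners; O6-C10 is 2.70 Å long (bond order 0.02), C8-C2 is 2.03 Å long (0.35). On the question of location, the transition state lies at 17% of the stretch of the path in which the bonds change. For the height, the geometry's own level yields a barrier of 10.2 kcal/mol in electronic energy above the complex of the two partners at B3LYP-D3(BJ)/def2-SVP in the gas phase. How much does that figure depend on the method? A single-point energy on the same geometry returns a barrier of 14.8 kcal/mol in electronic energy above the complex of the two partners at ωB97M-V/def2-TZVP//B3LYP-D3(BJ)/def2-SVP in the gas phase.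

Beyond the top, the thing to watch is the oxygen end. What has become of the contact between O6 and C10 once the carbon-carbon link has settled toward its final length, and where does the energy stand relative to the starting complex? The computed path has a point that speaks to this: 75% into the stretch of the path in which the bonds change, the electronic energy at B3LYP-D3(BJ)/def2-SVP in the gas phase stands at 2.0 kcal/mol below the complex of the two partners; O6-C10 is 1.98 Å long (bond order 0.44), C8-C2 is 1.55 Å long (0.89).

Does the system pause anywhere between those two points? According to the computed profile, the path runs in two stages through a single transition state, with no minimum between them.

That leaves the question of sequence, which a sceptic wants stated from the whole course of the bond orders and not read off two snapshots by eye. Over the full stretch, along the path O6-C10 lags behind C8-C2.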